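The starting compound is `CC(C)(NC(N)=O)C(=O)O`, drawn with labels as `C[C:8](C)(N[C:6](N)=[O:1])[C:3](=O)O`. C8 is a quaternary carbon. It carries two methyl groups, the carboxyl carbon C3 and a nitrogen. That nitrogen belongs to a urea unit, whose carbonyl carbon is C6 and whose carbonyl oxygen is O1; C6 also bears a free amino group. In the product, `C[C:8]1(C)N[C@:6]1(N)[O:1][C:3](=O)O`, the carboxyl group no longer sits on C8. The bond C8-C3 breaks, and C3-O1 forms, so that the carboxyl carbon ends up bound to the former urea oxygen. The bond C8-C6 forms as well, and the molecule acquires a three-membered ring made of C8, the nitrogen and C6. C6 then carries the amino group and O1 by single bonds; C6-O1 drops to a single bond. At the saddle point the reacting atoms C8, C3, O1 and C6 make up a ring of four atoms.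

What would one anticipate from these drawings alone? The forecaster reasoned that C8-C3 has no built-in weakness as an ordinary single bond between two carbons. It reasoned that cleaving this bond would demand cationic character at C8, which the methyl groups and the neighbouring nitrogen could support only in part. Since the ring closure would also cost C6 its carbonyl character, the forecaster expected a very demanding climb. On the sequence, the forecaster argued that the carboxyl carbon should detach from C8 and start toward O1 ahead of any ring closure. It thought that C8 could reach C6 only once the urea carbonyl had been pulled toward an iminium-like form. The forecaster therefore expected a late saddle point and a path that would run in two stages over that single saddle.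

Two conventions are needed to follow the computed path. For the energies, what follows is electronic energy at B3LYP-D3(BJ)/def2-SVP in the gas phase wherever nothing else is named, with each barrier counted from the minimum at the reactant end of the path. For the electronic descriptors, the charges are IAO charges and the bond orders are of Wiberg's kind, in the IAO basis.

The place to look near the reactant end is the carboxyl carbon, held between the carbon it leaves and the oxygen it goes to: 25% into the stretch of the path in which the bonds change, the electronic energy at B3LYP-D3(BJ)/def2-SVP in the gas phase stands at 56.9 kcal/mol above the minimum at the reactant end of the path; C8-C6 is 2.30 Å long (bond order 0.01), C3-O1 is 1.69 Å long (0.45), C8-C3 is 1.95 Å long (0.68). The next thing to watch is the distance across the urea unit, between the quaternary carbon and the carbonyl carbon. At the top of the profile, 58% into that stretch the energy stands at 88.4 kcal/mol; C8-C6 is 2.14 Å long (bond order 0.33), C3-O1 is 1.38 Å long (0.92), C8-C3 is 2.61 Å long (0.09). On the position of this point, the blind forecast that the transition state would be late holds: judged by how far the bond changes have come, the transition state is late.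

How are the three bond changes distributed along the way? For the migrating carboxyl group, C3-O1 reaches half of its change at 31% of the stretch of the path in which the bonds change, and C8-C3 reaches half of its change at 39% of that stretch. For the ring closure, C8-C6 reaches half of its change at 67% of that stretch. Concerning the sequence, the blind forecast that C8-C3 would change before C8-C6 along the path holds: along the path C8-C3 changes before C8-C6. The forecast that the path would run in two stages does not hold: the path has a single stage.

There remains the height of the profile. The path itself has a barrier in electronic energy above the minimum at the reactant end of the path at B3LYP-D3(BJ)/def2-SVP in the gas phase that comes to 88.4 kcal/mol. A single-point evaluation on the same geometries yields a barrier in electronic energy above the minimum at the reactant end of the path at ωB97M-V/def2-TZVP//B3LYP-D3(BJ)/def2-SVP in the gas phase that comes to 94.8 kcal/mol. As to the height, the blind forecast of 65.0 kcal/mol for the barrier in electronic energy above the minimum at the reactant end of the path at B3LYP-D3(BJ)/def2-SVP in the gas phase was 23.4 kcal/mol too low.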